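`COC/[CH:1]=[CH:9]/[CH:8]=[CH2:6].O=C1OC(=O)[CH:2]=[CH:3]1>>COC[C@H:1]1[CH:9]=[CH:8][CH2:6][C@H:3]2C(=O)OC(=O)[C@@H:2]12`

`C/[CH:1]=[CH:9]/[CH:8]=[CH2:6].O=C1OC(=O)[CH:2]=[CH:3]1>>C[C@@H:1]1[CH:9]=[CH:8][CH2:6][C@@H:3]2C(=O)OC(=O)[C@H:2]12`

Read from left to right, both reactions drawn here are of one class: each is a Diels-Alder reaction.

What stays the same in both reactions is the dienophile, maleic anhydride: a five-membered ring of C3, C2, two carbonyl carbons and one ring oxygen, with C3-C2 as its carbon-carbon double bond. Both dienes also share a four-carbon chain of C1, C9, C8 and C6, in which C9-C1 and C6-C8 are double bonds, C8-C9 is the single bond between them, and C6 is an unsubstituted methylene end. Two bonds form, C6-C3 and C1-C2, and no bond is drawn as breaking. C9-C1 and C6-C8 each drop to a single bond, C3-C2 drops to a single bond, and C8-C9 rises to a double bond. The one group that is changed sits on C1, an atom that gains a bond. In the methoxymethyl member, C1 carries a methylene carbon bonded to a methoxy oxygen; in the methyl member, it carries a methyl group. Each product is bicyclic: a new six-membered ring of C1, C9, C8, C6, C3 and C2, with its double bond at C8-C9, is fused through C3-C2 to the anhydride ring. The group remains on C1, next to the ring-fusion atom C2.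

No lower barrier is named where the two lie within 1.0 kcal/mol; the zero of both barriers is the separated molecules; the energies at both levels rest on the geometries optimised at B3LYP-D3(BJ)/def2-SVP; every barrier below is an electronic energy in the gas phase.

The methoxymethyl member comes to a barrier of 8.4 kcal/mol at M06-2X/def2-TZVP, the methyl member to one of 10.1 kcal/mol; between the two lies a gap of 1.7 kcal/mol, the methoxymethyl member being the lower.

At ωB97M-V/def2-TZVP the calculation gives 9.1 kcal/mol for the methoxymethyl member and 11.1 kcal/mol for the methyl member; the methoxymethyl member's is the lower by 2.0 kcal/mol.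

The methoxymethyl member's barrier moves by +0.7 kcal/mol from M06-2X/def2-TZVP to ωB97M-V/def2-TZVP, the methyl member's by +1.0 kcal/mol; the gap, the methyl member's barrier less the methoxymethyl member's, goes from +1.7 kcal/mol to +2.0 kcal/mol: a move of 0.3 kcal/mol.

Among 3,577 counted pairs that 3,821 reactions of the class form, barriers move by 0.8 kcal/mol in the median, gaps by 0.2 kcal/mol, each taken without its sign; in eight of ten pairs the gap moves by 0.3 kcal/mol at most; where the gap is called at M06-2X/def2-TZVP, in 1,957 pairs, the order holds at ωB97M-V/def2-TZVP in 1,832, turns in none and is too close to call in 125; this pair is among those counted.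

With a further pair of the class in view, the gap at M06-2X/def2-TZVP stands for the gap at ωB97M-V/def2-TZVP, give or take 0.3 kcal/mol in eight cases of ten; against a gap's 0.2 kcal/mol, a barrier's own median move is 0.8 kcal/mol: twice as much or more; the 0.3 kcal/mol comes from the spread of the gaps' moves and holds nothing of the error of either level.

For this pair the gap's move is 0.3 kcal/mol: within the 0.3 kcal/mol of eight in ten; and the order stands: the lower barrier is the methoxymethyl member's at M06-2X/def2-TZVP and at ωB97M-V/def2-TZVP.

How often such an estimate holds was counted on some computed cases of the class; for further cases it may hold less often.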